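Looking at nothing but the structures, the forecaster thought first about which end of each molecule would meet which end of the other. So let us write the step on the board: `O=S(=O)(c1ccccc1)[N:9]=[N+:3]=[N-:1].CC(=O)O[CH:7]=[CH2:5]>>CC(=O)O[C@H:7]1[N:1]=[N:3][N:9](S(=O)(=O)c2ccccc2)[CH2:5]1`.

The step drawn here, read from left to right, is a 1,3-dipolar cycloaddition of an azide to an alkene.

Partner A is `[N-:1]=[N+:3]=[N:9]S(=O)(=O)c1ccccc1`, which bears N1, N3 and N9, and partner B is `[CH2:5]=[CH:7]OC(C)=O`, which bears C5 and C7.

Let us read the drawing before anything else. N9 carries the phenylsulfonyl group, and N1 is the bare terminal nitrogen of the chain. C7 carries the acetoxy group, and C5 is the plain methylene end of the double bond. Two bonds form, N9-C5 and N1-C7, and the product holds a five-membered ring.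

Now we follow the forecaster's reasoning. The forecaster reasoned that the sulfonyl group would pull electrons out of the azide unit. N1 should then be the electrophilic end and N9 the nucleophilic end. The acetoxy group was expected to make C7 the electrophilic carbon and C5 the nucleophilic one. The forecaster concluded that the pairing on the board joins like with like. Such a mismatch should forfeit charge-transfer stabilisation and should push the barrier up. For the geometry, the forecaster argued that the terminal nitrogen should be the more accessible and polarizable end. The sulfonyl group on N9 should also retard approach at its own end. N1-C7 was expected to be the shorter forming bond and N9-C5 the longer one. The forecaster pictured a ring only partly organized and judged the transition state to be central.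

Now we go to the calculation, and we take the geometry to begin with. The optimised transition state carries a single imaginary frequency of 395i cm-1, and it has N9-C5 at 2.12 Å at the transition state.

The forecast of 2.30 Å for N9-C5 is 0.18 Å longer than the calculated value.

On the other forming bond, the structure shows N1-C7 at 2.17 Å.

The forecast of 2.15 Å for N1-C7 is 0.02 Å shorter than the calculated value and counts as a hit.

Next we ask how far the bonding has come, and we fix our terms: bond orders are Wiberg bond orders in the IAO basis and charges are IAO charges, at B3LYP-D3(BJ)/def2-SVP. The transition state has a bond order of 0.33 for N9-C5 at the transition state and a bond order of 0.34 for N1-C7. The two forming bonds have made 35% of their change in bond order on average.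

The blind forecast that the transition state would be central does not hold: the transition state is early.

Along the path the bonds change in one stage, and along the path N1-C7 and N9-C5 change together.

Let us look at the orbitals of the two partners next: the gap from the HOMO of partner A to the LUMO of partner B at B3LYP-D3(BJ)/def2-SVP, 7.3 eV, is larger than the gap from the HOMO of partner B to the LUMO of partner A at B3LYP-D3(BJ)/def2-SVP, 4.8 eV. As for the charge, partner A has taken up 0.08 e of charge at the transition state.

That leaves the energies, and we write the convention on the board: energies are given in electronic energy at ωB97M-V/def2-TZVP//B3LYP-D3(BJ)/def2-SVP in the gas phase, unless something else is named, and a barrier is counted from the complex of the two partners. Over the whole step we have a reaction energy in electronic energy between the minima at the two ends of the path at ωB97M-V/def2-TZVP//B3LYP-D3(BJ)/def2-SVP in the gas phase that comes to -26.9 kcal/mol. Then we take the price of bending the two partners into shape: the electronic distortion energy of partner B at B3LYP-D3(BJ)/def2-SVP in the gas phase, 10.5 kcal/mol, is smaller than that of partner A, 25.0 kcal/mol. Against that bill stands an electronic interaction energy of -20.5 kcal/mol between the two distorted partners at the transition state at B3LYP-D3(BJ)/def2-SVP in the gas phase. The 25.0 kcal/mol of electronic energy to distort partner A, the 10.5 kcal/mol of electronic energy to distort partner B and the electronic interaction energy of -20.5 kcal/mol between them add up to the barrier of 15.0 kcal/mol in electronic energy above the separated molecules at B3LYP-D3(BJ)/def2-SVP in the gas phase. Now we come to the figure we have been walking toward, which is a barrier of 24.7 kcal/mol in electronic energy above the complex of the two partners at ωB97M-V/def2-TZVP//B3LYP-D3(BJ)/def2-SVP in the gas phase.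

The blind forecast of 22.0 kcal/mol for the barrier in electronic energy above the complex of the two partners at ωB97M-V/def2-TZVP//B3LYP-D3(BJ)/def2-SVP in the gas phase lies 2.7 kcal/mol under the calculated value.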